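The question: in the reaction `O[C:2](O)=[O:7].N=[C:4](N)[NH2:8]>>[H]/N=[C:4](/N)[O:7][C:2](O)(O)[NH2:8]`, which bonds have to be made and broken between the labelled atoms, how far and which way is the barrier of this step corrected, and what margin does that leave for a further step of its class? The steps of one class all share one pattern of changing bonds between the same elements; in this step a carbon-nitrogen bond forms, a carbon-oxygen bond forms, a carbon-nitrogen bond breaks and a carbon-oxygen double bond becomes a single bond; the members are steps that start from two molecules, taken from a public data set and computed anew. In the steps of one class the same bonds change and the same ones share an atom; the members have at most 10 non-hydrogen atoms. The bonds to be made are C2-N8 and O7-C4, the bond to be broken is C4-N8, and C2-O7 drops to a single bond. Carbonic acid is one molecule: C2 is its carbonyl carbon and carries the doubly bonded O7 and two hydroxyl groups. The other molecule is guanidine: C4 carries N8 as an amino group, another amino group and an imino group. N8 bears two hydrogens and O7 bears none. C2 and O7 are bonded in carbonic acid, C4 and N8 in guanidine, and each new bond joins an atom of one molecule to an atom of the other. At the saddle point C2, N8, C4 and O7 form a ring of four atoms, in that sequence. In the product, C2 bears O7, N8 and the two hydroxyl groups, all by single bonds, C4 bears O7, the amino group and the imino group, and O7 bridges C2 and C4. Both barriers count from the separated molecules, at B3LYP-D3(BJ)/def2-SVP, with geometries and harmonic frequencies of that level, as ideal gases at 298.15 K and 1 atm each; in this class two molecules meet at the saddle point. To reach a free energy of activation the electronic barrier is corrected for zero-point energy, for thermal enthalpy and, through minus the temperature times its change, for entropy. This step has an electronic barrier of 52.3 kcal/mol; in free energy it stands at 64.1 kcal/mol: a correction of +11.8 kcal/mol. Taken alone the entropy term amounts to +12.8 kcal/mol; joining two freely moving molecules into one unit at the saddle point trades translation and rotation for vibration. In the 120 steps counted for this class the median correction is +14.0 kcal/mol, four in five from +11.8 kcal/mol to +15.4 kcal/mol; this step's correction lies at the lower end of that range. Adding 14.0 kcal/mol to the electronic barrier of each of these steps gave the one in free energy to within 2.2 kcal/mol in at least four cases in five: the margin to keep. On this step the rule predicts 66.3 kcal/mol, the calculation finds 64.1 kcal/mol, 2.2 kcal/mol away, inside the margin.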